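Two formate esters stand side by side. In `CO[CH2:8][C@@H:1](C)[O:3][CH:5]=[O:6]` the ester oxygen O3 sits on C1, and C1 also bears a methyl group and the methoxymethyl group, whose carbon is C8. In `C[C@H:1]([CH2:8]C#N)[O:3][CH:5]=[O:6]` the same C1 bears the cyanomethyl group, and C8 is again the carbon of that group. What differs is the substituent on C8: a methoxy group in one member, a cyano group in the other. C8 carries the hydrogen H8 and is itself a reacting atom.

What must happen can be read from the drawn step `CO[CH2:8][C@@H:1](C)[O:3][CH:5]=[O:6]>>CO/[CH:8]=[CH:1]/C.[O:3]=[CH:5][OH:6]` and from its twin `C[C@H:1]([CH2:8]C#N)[O:3][CH:5]=[O:6]>>C/[CH:1]=[CH:8]/C#N.[O:3]=[CH:5][OH:6]`. H8-C8 breaks. H8-O6 forms. C1-O3 breaks. C8-C1 and O3-C5 rise to double bonds, and C5-O6 drops to a single bond. The reacting atoms form a ring of six atoms at the transition state.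

What should a change on C8 do? The forecaster reasoned that C8 would take on negative character as H8 left. It expected the cyano group to make H8 more acidic and to steady that character at C8. The forecaster judged that the methoxy group would be at best neutral. The forecaster expected the cyanomethyl member to have the lower barrier, and it guessed the size of the gap as well.

What follows is electronic energy at ωB97M-V/def2-TZVP on geometries from B3LYP-D3(BJ)/def2-SVP in the gas phase wherever nothing else is named, with each barrier counted from the reactant at its lowest located minimum. The blind forecast that the cyanomethyl member would have the lower barrier holds: the barrier in electronic energy above the reactant at its lowest located minimum at ωB97M-V/def2-TZVP//B3LYP-D3(BJ)/def2-SVP in the gas phase for the methoxymethyl member, 51.6 kcal/mol, is higher than that for the cyanomethyl member, 46.5 kcal/mol. On the size of the gap, the blind forecast of 3.0 kcal/mol for the gap by which the cyanomethyl member would lie below the other, both barriers taken in electronic energy above the reactant at its lowest located minimum at ωB97M-V/def2-TZVP//B3LYP-D3(BJ)/def2-SVP in the gas phase, came out 2.1 kcal/mol too small. Taken member against member, the barrier in electronic energy above the reactant at its lowest located minimum at ωB97M-V/def2-TZVP//B3LYP-D3(BJ)/def2-SVP in the gas phase of the cyanomethyl member lies 5.1 kcal/mol below that of the methoxymethyl member.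

A barrier alone leaves open what the atoms are doing at the saddle point. What has to be known next is how far each bond has moved. The bond orders are of Wiberg's kind, in the IAO basis, at B3LYP-D3(BJ)/def2-SVP.

The changed group sits on C8. The bond to ask about next is H8-C8. How long is it at the saddle point? H8-C8 at the transition state of the cyanomethyl member, 1.41 Å, is longer than that bond at the transition state of the methoxymethyl member, 1.28 Å. How much of its change has that bond made? The share of its change in bond order that H8-C8 has made at the transition state of the cyanomethyl member, 59%, is larger than that at the transition state of the methoxymethyl member, 47%.

Where does H8 go? O6 receives it. H8-O6 at the transition state of the methoxymethyl member, 1.36 Å, is longer than that bond at the transition state of the cyanomethyl member, 1.22 Å; the share of its change in bond order that H8-O6 has made at the transition state of the cyanomethyl member, 54%, is larger than that at the transition state of the methoxymethyl member, 40%. Take the cyanomethyl member alone: how do its two bonds on H8 compare? At the transition state of the cyanomethyl member, H8-C8 and H8-O6 are about equally far along.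

That leaves C1-O3, the bond to the departing ester oxygen. How long has it become? C1-O3 at the transition state of the cyanomethyl member, 1.89 Å, is shorter than that bond at the transition state of the methoxymethyl member, 2.12 Å. And its share of the change? The share of its change in bond order that C1-O3 has made at the transition state of the methoxymethyl member, 68%, is larger than that at the transition state of the cyanomethyl member, 51%. Inside the methoxymethyl member, where does this bond stand against the two bonds on H8? At the transition state of the methoxymethyl member, C1-O3 is further along than H8-O6, and at the transition state of the methoxymethyl member, C1-O3 is further along than H8-C8.

Where on the path do these saddle points sit? The transition state is central in both members. And where does each step end? The reaction energy in electronic energy between the separate, relaxed molecules of the two sides at ωB97M-V/def2-TZVP//B3LYP-D3(BJ)/def2-SVP in the gas phase for the cyanomethyl member, 17.3 kcal/mol, is higher than that for the methoxymethyl member, 14.7 kcal/mol.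

One question remains. Does the barrier go along with the C1-O3 distance at the transition state?

In this pair the lower barrier in electronic energy above the reactant at its lowest located minimum at ωB97M-V/def2-TZVP//B3LYP-D3(BJ)/def2-SVP in the gas phase goes with the shorter C1-O3 distance at the transition state.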